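`CCC(=O)c1cc[c:5]([N:6]=[N+:8]=[N-:4])[n:2]c1`

A: The azide group sits on C5 of a pyridine ring, and the ring nitrogen N2 is the direct neighbour of C5: `CCC(=O)c1cc[c:5]([N:6]=[N+:8]=[N-:4])[n:2]c1>>CCC(=O)c1cc[c:5]2[n:6][n:8][n:4][n:2]2c1`.

B: What else stands on the ring?

A: A propanoyl group, a ketone on a ring carbon. It sits opposite C5 across the ring, and one ring carbon lies between it and N2.

B: Does it take part?

A: None of its bonds stands among those that change. Look at the azide chain instead. It runs from C5 through N6 and N8 to N4, with a formal plus charge on N8 and a formal minus charge on N4.

B: Which atom of the chain reaches N2?

A: N4, the terminal nitrogen. On the right N4 is bonded to N2, so a ring closes, and N2-N4 is the new bond. N6 stays on C5, and N8 stays between N6 and N4.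

B: What does the right-hand structure look like as a whole?

A: It has a five-membered ring fused to the six-membered ring, and it carries no formal charges.

A: The step drawn here, read from left to right, is an azide-tetrazole ring closure.

B: Is N2-N4 alone on the list of bonds?

A: Charges are IAO charges and bond orders are Wiberg bond orders in the IAO basis. By those bond orders, C5-N6 and N8-N4 change as well, C5-N6 upward and N8-N4 downward. The distance to watch is N2-N4.

B: Then three questions. How high is the climb, where on the path does the transition state lie, and in how many stages do the bonds change?

A: Take them along the path. What follows is electronic energy at B3LYP-D3(BJ)/def2-SVP in the gas phase wherever nothing else is named, with each barrier counted from the minimum at the reactant end of the path. Look at the gap between N2 and N4: at 1% of the stretch of the path in which the bonds change the electronic energy at B3LYP-D3(BJ)/def2-SVP in the gas phase is 14.2 kcal/mol above the minimum at the reactant end of the path, with N2-N4 at 2.45 Å (bond order 0.09).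

B: And the top of the climb? How long is N2-N4 there?

A: The transition state comes at 47% of the stretch of the path in which the bonds change. The gap between the two nitrogens is again the thing to read: at 47% of the stretch of the path in which the bonds change the electronic energy at B3LYP-D3(BJ)/def2-SVP in the gas phase is 20.7 kcal/mol above the minimum at the reactant end of the path, with N2-N4 at 1.98 Å (bond order 0.45). For the climb the calculation gives a barrier in electronic energy above the minimum at the reactant end of the path at B3LYP-D3(BJ)/def2-SVP in the gas phase that comes to 20.7 kcal/mol, beside a barrier in electronic energy above the minimum at the reactant end of the path at ωB97M-V/def2-TZVP//B3LYP-D3(BJ)/def2-SVP in the gas phase that comes to 20.3 kcal/mol.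

B: How far along is the saddle point, going by the bonds?

A: Judged by how far the bond changes have come, the transition state is early. N2-N4 reaches half of its change at 60% of the stretch of the path in which the bonds change.

B: And the number of stages?

A: Along the path the bonds change in one stage.

B: What do N2 and N4 look like further on?

A: The new bond again: at 97% of the stretch of the path in which the bonds change the electronic energy at B3LYP-D3(BJ)/def2-SVP in the gas phase is 6.8 kcal/mol above the minimum at the reactant end of the path, with N2-N4 at 1.44 Å (bond order 1.09). At 97% of that stretch the path is not yet at its end: the energy there lies 4.5 kcal/mol above the minimum at the product end of the path. The step has a 2.3 kcal/mol reaction energy in electronic energy between the minima at the two ends of the path at B3LYP-D3(BJ)/def2-SVP in the gas phase. This step's reaction energy is better taken from ωB97M-V/def2-TZVP, which on the same geometries gives -3.5 kcal/mol. In electronic energy the step is therefore downhill, not uphill.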